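`C/[C:6](CC(O)O)=[NH+:7]\[O-:1]`

The bond to be made is C6-O1; the drawn structures show no bond that breaks. In the reactant `C/[C:6](CC(O)O)=[NH+:7]\[O-:1]` the oxygen O1 carries a formal negative charge and is attached to N7, which carries a formal positive charge, bears one hydrogen and is doubly bonded to C6. The carbon C6 also holds a methyl group and a methylene group that leads on to a carbon with two hydroxyl groups. When C6-O1 closes, C6-N7 drops to a single bond, both formal charges vanish, and the product `C[C:6]1(CC(O)O)[O:1][NH:7]1` is a three-membered ring of carbon, nitrogen and oxygen. The side chain and the methyl group are the same on both sides of the arrow. At the saddle point the reacting atoms C6, N7 and O1 themselves form a ring of three atoms.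

Two matters are open once the step has been read in this way. How high is the barrier for this closure, and where does the ring product lie relative to the open form? And how does each number depend on the level at which it is evaluated? On conventions, what follows is electronic energy at B3LYP-D3(BJ)/def2-SVP in the gas phase wherever nothing else is named, with each barrier counted from the minimum at the reactant end of the path. The stationary points were optimised at that level, and every other level enters as a single point on those structures.

For the level of the geometries, the calculation yields a barrier in electronic energy above the minimum at the reactant end of the path at B3LYP-D3(BJ)/def2-SVP in the gas phase that comes to 52.3 kcal/mol. The accompanying result for the product side is an 11.2 kcal/mol reaction energy in electronic energy between the minima at the two ends of the path at B3LYP-D3(BJ)/def2-SVP in the gas phase. Taking away the dispersion term leaves a barrier in electronic energy above the minimum at the reactant end of the path at B3LYP/def2-SVP//B3LYP-D3(BJ)/def2-SVP in the gas phase that comes to 53.0 kcal/mol, together with an 11.1 kcal/mol reaction energy in electronic energy between the minima at the two ends of the path at B3LYP/def2-SVP//B3LYP-D3(BJ)/def2-SVP in the gas phase. On the role of that term, at B3LYP-D3(BJ)/def2-SVP, in electronic energy, the D3(BJ) dispersion term moves the barrier, counted from the minimum at the reactant end of the path, by 0.7 kcal/mol, which counts as about the same.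

The next level in the series has a barrier in electronic energy above the minimum at the reactant end of the path at M06-2X/def2-TZVP//B3LYP-D3(BJ)/def2-SVP in the gas phase that comes to 50.8 kcal/mol. Set against the reference, going from B3LYP-D3(BJ)/def2-SVP to M06-2X/def2-TZVP//B3LYP-D3(BJ)/def2-SVP, in electronic energy in the gas phase, lowers the barrier, counted from the minimum at the reactant end of the path, by 1.5 kcal/mol. For the two ends of the path this level returns a 3.6 kcal/mol reaction energy in electronic energy between the minima at the two ends of the path at M06-2X/def2-TZVP//B3LYP-D3(BJ)/def2-SVP in the gas phase.

The remaining level assigns the closure a barrier in electronic energy above the minimum at the reactant end of the path at ωB97M-V/def2-TZVP//B3LYP-D3(BJ)/def2-SVP in the gas phase that comes to 47.8 kcal/mol. Its value for the product side is a 3.8 kcal/mol reaction energy in electronic energy between the minima at the two ends of the path at ωB97M-V/def2-TZVP//B3LYP-D3(BJ)/def2-SVP in the gas phase. As for the shift, going from B3LYP-D3(BJ)/def2-SVP to ωB97M-V/def2-TZVP//B3LYP-D3(BJ)/def2-SVP, in electronic energy in the gas phase, lowers the barrier, counted from the minimum at the reactant end of the path, by 4.4 kcal/mol.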